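`O=[S@:5]1[CH2:7][C:6](c2ccc(Br)cc2)=[CH:4][CH2:3][O:2]1`

The bonds to be broken are C7-S5 and C3-O2, the bonds to be made are the double bonds C7-C6, C4-C3 and O2-S5, and the reaction as drawn is `O=[S@:5]1[CH2:7][C:6](c2ccc(Br)cc2)=[CH:4][CH2:3][O:2]1>>O=[S:5]=[O:2].Brc1ccc([C:6](=[CH2:7])[CH:4]=[CH2:3])cc1`.

As drawn, from left to right, this step is a retro-hetero-Diels-Alder loss of sulfur dioxide from a sultine to a diene.

What is the starting molecule? The sultine `O=[S@:5]1[CH2:7][C:6](c2ccc(Br)cc2)=[CH:4][CH2:3][O:2]1` is a ring of six atoms, running S5, C7, C6, C4, C3, O2 and back to S5. Sulfur sits in this ring between C7 and O2, and it also bears an oxygen outside the ring through a double bond. S5 is drawn as a stereocentre.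

What sits at the other reacting atoms? C7 and C3 are methylene carbons. C4 bears one hydrogen and is joined to C6 by the one carbon-carbon double bond of the ring. C6 bears an aryl group, a benzene ring with a bromine atom para to the point of attachment.

What happens at sulfur? C7-S5 breaks, and C3-O2 breaks, so the ring opens at two places. O2 stays on S5, and O2-S5 rises to a double bond. The sulfur atom leaves as `O=S=O`, with two double bonds to oxygen and no bond to carbon.

What is new in the organic product? In the open-chain diene `[CH2:3]=[CH:4][C:6](=[CH2:7])c1ccc(Br)cc1`, C7-C6 and C4-C3 are the new double bonds, and C6-C4 drops to a single bond between them. C7 and C3 are now terminal methylene carbons, C6 still bears the aryl group, and C4 still bears its hydrogen.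

On geometries from B3LYP-D3(BJ)/def2-SVP throughout: electronic energies in the gas phase, with barriers from the reactant at its lowest located minimum.

The barrier of this step: 20.3 kcal/mol at B3LYP/def2-SVP; 18.8 kcal/mol at B3LYP-D3(BJ)/def2-SVP; the move, -1.5 kcal/mol.

Eight of ten of the 82 steps of its class computed alike show a move between -2.0 kcal/mol and +0.2 kcal/mol, with a median of -0.5 kcal/mol: this step lies inside that span.

The class's median move, -0.5 kcal/mol, is small: what counts on a next step of this class computed alike is the allowance: the barrier at B3LYP/def2-SVP with the median added came within 1.5 kcal/mol of the barrier at B3LYP-D3(BJ)/def2-SVP in eight of ten or more of these steps.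

For this step too the sum came within the allowance: 19.8 kcal/mol, 1.0 kcal/mol from its barrier at B3LYP-D3(BJ)/def2-SVP; without the median added the miss is 1.5 kcal/mol; this step is one of the 82 steps counted.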